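In `F[C:2]F.CC(=O)[C:7](C)=[CH2:3]>>CC(=O)[C@:7]1(C)[C:2](F)(F)[CH2:3]1`, which bonds have to be made and which broken?

The step drawn here, read from left to right, is an addition of a singlet carbene to an alkene (cyclopropanation).

Two bonds have to be made, C2-C3 and C2-C7, and no bond has to be broken outright: C3-C7 drops to a single bond. Let us take the molecules one at a time. On the left stands the carbene `F[C:2]F`, whose carbon C2 carries two fluorine atoms and has no third neighbour. Beside it stands the ketone `[CH2:3]=[C:7](C)C(C)=O`, with its double bond between C3 and C7. C3 is a methylene end with two hydrogens. C7 carries a methyl group and the acetyl group, whose carbonyl carbon is bonded directly to it. On the right stands one molecule, `CC(=O)[C@@:7]1(C)[CH2:3][C:2]1(F)F`. Its ring has three carbon atoms. C7 there has four carbon neighbours and is drawn as a stereocentre with one configuration.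

All energies are electronic energies in the gas phase; by reaction energy is meant the difference between the separate, relaxed molecules of the two sides; one set of geometries, optimised at B3LYP-D3(BJ)/def2-SVP, serves both levels.

From B3LYP-D3(BJ)/def2-SVP to ωB97M-V/def2-TZVP this step's reaction energy goes from -53.8 kcal/mol to -48.6 kcal/mol; that is a shift of +5.2 kcal/mol.

Over 153 counted steps of this class, the median shift is +5.1 kcal/mol and eight of ten fall between +3.3 kcal/mol and +5.7 kcal/mol; among those counted, this step lies inside that span.

For a further step of this class, its reaction energy at B3LYP-D3(BJ)/def2-SVP plus 5.1 kcal/mol stands for the one at ωB97M-V/def2-TZVP; 1.8 kcal/mol is the margin, as far as that span reaches from the median; the margin is on the shift between the two levels alone, not on how accurate either level is.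

For this step the rule yields -53.8 kcal/mol plus 5.1 kcal/mol, that is -48.7 kcal/mol; the calculation at ωB97M-V/def2-TZVP has -48.6 kcal/mol; the two values lie 0.1 kcal/mol apart, inside the margin; if the 5.1 kcal/mol is left out, the gap comes to 5.2 kcal/mol.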